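I have one drawing in front of me: `O=[C:2]=[CH:1]C(F)(F)F.CC(C)(C)OC[CH:3]=[O:9]>>CC(C)(C)OC[C@@H:3]1[C@H:1](C(F)(F)F)[C:2](=O)[O:9]1`. The forecaster thought of C2 as the electrophilic centre of this ketene. The step drawn here, read from left to right, is a [2+2] cycloaddition of a ketene with a carbonyl compound to a beta-lactone. Partner A is `O=[C:2]=[CH:1]C(F)(F)F`, which bears C1 and C2, and partner B is `CC(C)(C)OC[CH:3]=[O:9]`, which bears C3 and O9.

I read the structures before anything else. C1 carries the trifluoromethyl group. C3 carries the arm with the tert-butyl ether. Two bonds form, C1-C3 and C2-O9. C1-C2 drops to a single bond, and C3-O9 drops to a single bond. The product ring has four atoms: C1, C2, O9 and C3.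

Now the reasoning from the structures alone. The forecaster reasoned that O9 would be the nucleophilic site of partner B. It expected C2-O9 to run well ahead of C1-C3. The forecaster assumed that the trifluoromethyl group would make partner A more electrophilic. That group should also bring the barrier down. The forecaster argued that an aldehyde oxygen would be a weak nucleophile. It thought the four-membered ring would also cost energy. The forecaster judged the barrier from these opposing thoughts. It pictured C2-O9 as close to a partial bond at the saddle point. It pictured C1-C3 as still long. The forecaster reasoned that one bond largely made and one barely begun would mean neither clearly early nor clearly late. The forecaster concluded that the transition state would be central.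

I go to the calculation now, one bond at a time. The optimised saddle point has C2-O9 measuring 1.77 Å at the transition state. The forecast of 1.85 Å for C2-O9 came out 0.08 Å too long, which counts as a hit. The carbon-carbon contact comes next, with C1-C3 measuring 2.27 Å. The forecast of 2.30 Å for C1-C3 came out 0.03 Å too long, which counts as a hit. For scale, the path ends with C1-C3 measuring 1.55 Å at the product end of the path and C2-O9 measuring 1.36 Å.

Lengths alone leave me short of a measure of progress, so I turn to bond orders. Bond orders are Wiberg bond orders in the IAO basis and charges are IAO charges, at B3LYP-D3(BJ)/def2-SVP. The bond order of C1-C3 at the transition state, 0.30, is smaller than that of C2-O9, 0.45. I check the two old bonds as well, and the saddle point carries a bond order of 1.34 for C1-C2 at the transition state and a bond order of 1.42 for C3-O9. How far has the step come? C1-C3 stands at 30% of its change in bond order, and C2-O9 stands at 43% of its change in bond order. The two forming bonds have made 36% of their change in bond order on average. The blind forecast that the transition state would be central does not hold: this is an early transition state. Along the path the bonds change in one stage.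

Which way does charge flow? Partner B has given up 0.06 e of charge at the transition state, and partner A has taken up 0.06 e of charge at the transition state. The frontier orbitals come next. The gap from the HOMO of partner A to the LUMO of partner B at B3LYP-D3(BJ)/def2-SVP, 6.8 eV, is larger than the gap from the HOMO of partner B to the LUMO of partner A at B3LYP-D3(BJ)/def2-SVP, 5.0 eV.

Now I need energies. What follows is electronic energy at PBE0-D3(BJ)/def2-SVP on geometries from B3LYP-D3(BJ)/def2-SVP in the gas phase wherever nothing else is named, with each barrier counted from the separated molecules. The whole step comes with a reaction energy in electronic energy between the separate, relaxed molecules of the two sides at PBE0-D3(BJ)/def2-SVP//B3LYP-D3(BJ)/def2-SVP in the gas phase that comes to -42.1 kcal/mol. What does the climb consist of? The electronic distortion energy of partner A at B3LYP-D3(BJ)/def2-SVP in the gas phase, 20.8 kcal/mol, is larger than that of partner B, 6.9 kcal/mol. The 20.8 kcal/mol of electronic energy to distort partner A, the 6.9 kcal/mol of electronic energy to distort partner B and the electronic interaction energy of -9.3 kcal/mol between them add up to the barrier of 18.4 kcal/mol in electronic energy above the separated molecules at B3LYP-D3(BJ)/def2-SVP in the gas phase. I try one continuum medium. Going from the gas phase to the SMD (solvation model based on density) continuum model of toluene at B3LYP-D3(BJ)/def2-SVP, in electronic energy, moves the barrier, counted from the separated molecules, by 0.7 kcal/mol, which counts as about the same.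

That leaves the height itself. Keeping the structures of the saddle point and of the minima on both sides as B3LYP-D3(BJ)/def2-SVP gave them, the barrier in electronic energy above the separated molecules in the gas phase is 18.4 kcal/mol at B3LYP-D3(BJ)/def2-SVP, 21.8 kcal/mol at M06-2X/6-31G(d), 19.9 kcal/mol at PBE0-D3(BJ)/def2-TZVP, 25.3 kcal/mol at ωB97X-D/6-311+G(d,p) and 16.8 kcal/mol at PBE0-D3(BJ)/def2-SVP. The blind forecast of 29.0 kcal/mol for the barrier in electronic energy above the separated molecules at PBE0-D3(BJ)/def2-SVP//B3LYP-D3(BJ)/def2-SVP in the gas phase came out 12.2 kcal/mol too high. On the same geometries the more reliable ωB97M-V/def2-TZVP gives this step a barrier of 23.2 kcal/mol and a reaction energy of -33.1 kcal/mol.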